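A: Shown `FC(CO[C@]([NH+:2]1CCCC1)([O-:10])c1cc(CC)cnc1C1=N[C@](C(C)C)(C)C(=O)N1)(F)F.c1c[c:5](=[O:7])[nH:6]cc1>>[N:2]1(CCCC1)[C@@](c1c(ncc(c1)CC)C1NC([C@](N=1)(C)C(C)C)=O)(OCC(F)(F)F)[OH:10].[c:5]1(cccc[n:6]1)[OH:7]`, the forecaster thought of a bridge, with the pyridone spanning the substrate at both of its charged ends.

B: What can be read off the drawn structures?

A: O10 carries a formal negative charge and N2 a formal positive one. O10-H6 and H2-O7 form, while N2-H2 and N6-H6 break. In the product O7-C5 turns into a single bond. Both products are drawn neutral. What happens here is a proton relay through 2-pyridone which converts a zwitterionic tetrahedral adduct into the neutral form.

B: How did the forecaster reason toward a barrier?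

A: In the gas phase the charge-separated substrate should be very high in energy. The forecaster mistakenly reasoned that the alkoxide oxygen would be a far stronger base than the pyridone nitrogen anion, though the neighbouring ammonium makes this alkoxide the weaker base. The forecaster thought that its ranking would stand even with the trifluoroethoxy group on the same carbon. The ammonium proton should also be acidified by the neighbouring electronegative substituents. The two transfers should be near-linear in a comfortable ring.

B: And the height itself?

A: The forecaster concluded that the barrier would be mainly the cost of tightening the ring and moving the two protons together.

B: What about the lengths?

A: Taking the alkoxide to be strongly basic, the forecaster expected H6 to move to it first, so N6-H6 should be clearly stretched at the transition state. The forecaster reasoned that N2 would give up H2 only as O7 became basic, so H2-O7 should be long there and short of a finished hydroxyl bond.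

B: Where do the energies stand, then?

A: Behind both energies and geometries stands a neural network potential named OrbMol v2. Energies are gas-phase electronic energy, measured from the minimum on the reactant side; at the reactant end the molecules form one complex. The computation returns a -0.3 kcal/mol reaction energy between the minima at either end, where the products lie together as one complex. At this level, and measured between these complexes, the charge-separated substrate lies lower in energy than the forecaster expected.

B: How high is the saddle point?

A: The climb comes out as a barrier of 5.5 kcal/mol. The blind guess of 3.0 kcal/mol for the barrier was 2.5 kcal/mol too low. The barrier counts from a single arrangement and conformer of the partners, and a lower one is not ruled out.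

B: Now the geometry, on the substrate side. What about O10-H6?

A: The optimised structures have an O10-H6 distance of 1.15 Å at the saddle point and O10-H6 measuring 1.00 Å at the path's product end.

B: And the proton on N2?

A: Here the computed structures show N2-H2 at 1.05 Å at the path's start and N2-H2 measuring 1.13 Å in the transition structure.

B: How far have these bonds changed?

A: Bond orders are Wiberg values, computed with GFN2-xTB. On the substrate side the computation gives a bond order of 0.51 for O10-H6 at the saddle and a bond order of 0.64 for N2-H2.

B: And on the pyridone side?

A: That side carries a bond order of 0.36 for N6-H6 and a bond order of 0.24 for H2-O7, next to a bond order of 1.37 for O7-C5.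

B: Then the lengths there, beginning with N6-H6.

A: The computed values are N6-H6 measuring 1.05 Å at the start of the path and N6-H6 measuring 1.35 Å in the transition structure. The forecast of 1.32 Å for N6-H6 ended up 0.03 Å too short.

B: And H2-O7?

A: The two structures give an H2-O7 distance of 1.00 Å at the product end of the path and H2-O7 measuring 1.42 Å at the saddle point. The guess of 1.40 Å for H2-O7 was 0.02 Å too short. The potential approximates ωB97M-V/def2-TZVPD. A fit to DFT on like steps lowered the energy of the saddle point by three tenths of a kcal/mol. Zero-point energy is not part of the electronic energies, while a hydrogen moves in this step.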